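`C/[N:7]=[CH:6]\N.C[N:3](C)[CH3:5]`

Methyl groups catch your eye in this reaction, one on N7 and three on N3, and C6 carries an amino group and a hydrogen: `C/[N:7]=[CH:6]\N.C[N:3](C)[CH3:5]>>C[N:7]([CH:6](N)[N:3](C)C)[CH3:5]`. Steps of two public data sets, computed anew, with the same pattern of forming, breaking and order-changing bonds between the same elements make up its class. So what are you looking at? The left-hand molecule is an amidine: C6 is joined to N7 by a double bond and to the amino nitrogen by a single bond. The right-hand molecule is trimethylamine, with N3 at its centre and no hydrogen on that nitrogen. One of its three methyl carbons carries a label, C5, and that is the one taking part. The other two methyl groups stay on N3, and the methyl group on N7 stays where it is drawn. Does the amino group on C6 take part? Its bonds stay as drawn. Which bonds change, then? Read the labels across the arrow. N3-C6 forms, joining the amine nitrogen to the amidine carbon. C5-N7 forms as well, so the labelled methyl carbon ends up on the other nitrogen. C5-N3 breaks, and C6-N7 drops to a single bond. Which atoms are involved? N3, C5, N7 and C6, and at the saddle point these reacting atoms form a ring of four atoms. And what is new in the product? C6 now bears a hydrogen and three nitrogens: the amino nitrogen, N7 and N3, which keeps two methyl groups. N7 now bears two methyl groups alongside C6. Two molecules stand on the left of the arrow, and one stands on the right. The geometries come from B3LYP-D3(BJ)/def2-SVP; the barriers, electronic energies in the gas phase, count from the separated molecules. Between M06-2X/def2-TZVP and ωB97M-V/def2-TZVP this step's barrier moves by -1.8 kcal/mol: from 80.7 kcal/mol to 78.9 kcal/mol. Its class, 106 steps computed alike, has a median of -0.8 kcal/mol for that change, with eight of ten from -1.7 kcal/mol to 0.0 kcal/mol: this step lies under the lower end of that span. Add the class's median to a barrier at M06-2X/def2-TZVP: in eight of ten or more of these steps the sum lay within 0.9 kcal/mol of the barrier at ωB97M-V/def2-TZVP; on a next step of the class allow for as much. For this step the sum did not come within the allowance: 79.9 kcal/mol, 1.0 kcal/mol from its barrier at ωB97M-V/def2-TZVP; without the median added the miss is 1.8 kcal/mol; this step is one of the 106 steps counted.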